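We read the groups on the reacting atoms off two drawn reactions, `CC(C)/[CH:7]=[S+:3]/[O-:4].C[C:2]#[C:1]Br>>CC(C)[C@@H:7]1[S:3][O:4][C:2](C)=[C:1]1Br` and `Cc1ccc(/[CH:7]=[S+:3]/[O-:4])cc1.C[C:2]#[C:1]Br>>Cc1ccc([C@@H:7]2[S:3][O:4][C:2](C)=[C:1]2Br)cc1`. Both have the same alkyne: C1 carries the bromine and C2 carries a methyl group. Both also have the same sulfur-oxygen end, with S3 bonded to C7 and to O4. The new bonds are C7-C1 and O4-C2, and each product is a ring of five atoms. The one change we have made stands on C7: an isopropyl group in one member, a 4-methylphenyl group in the other. That group sits directly on an atom that gains a bond.

Before any number goes up on the board, here is the reasoning of a forecaster. The forecaster reasoned that the 4-methylphenyl group would be conjugated with the carbon-sulfur double bond. That conjugation should raise the filled frontier orbital of the sulfine and bring it closer to the empty orbital of the bromoalkyne. The forecaster expected the ring to delocalize any radical or cationic character on C7. The forecaster pictured the flat ring staying clear of the approaching alkyne. The forecaster argued that the isopropyl group would offer none of this, and that its two methyl branches would stand beside C7 in the path of the alkyne. The forecaster concluded that the 4-methylphenyl member would have the lower barrier. It guessed a figure for the gap between the two barriers as well.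

Unless something else is named, an energy here is an electronic energy at ωB97M-V/def2-TZVP on geometries from B3LYP-D3(BJ)/def2-SVP in the gas phase, and a barrier is counted from the separated molecules. On the order of the two members: the blind forecast that the 4-methylphenyl member would have the lower barrier holds: the barrier in electronic energy above the separated molecules at ωB97M-V/def2-TZVP//B3LYP-D3(BJ)/def2-SVP in the gas phase for the isopropyl member, 20.1 kcal/mol, is higher than that for the 4-methylphenyl member, 18.0 kcal/mol. The blind forecast of 2.0 kcal/mol for the gap by which the 4-methylphenyl member would lie below the other, both barriers taken in electronic energy above the separated molecules at ωB97M-V/def2-TZVP//B3LYP-D3(BJ)/def2-SVP in the gas phase, came out 0.1 kcal/mol too small, which counts as a hit. Going from one member to the other, the barrier in electronic energy above the separated molecules at ωB97M-V/def2-TZVP//B3LYP-D3(BJ)/def2-SVP in the gas phase of the 4-methylphenyl member lies 2.1 kcal/mol below that of the isopropyl member.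

Now we turn to the two transition states, each with a ring of five reacting atoms. The bond to ask about is C7-C1, on the atom that carries the changed group, and then O4-C2 at the other end of the ring. Bond orders are Wiberg bond orders in the IAO basis, at B3LYP-D3(BJ)/def2-SVP. Setting the members side by side for those two bonds, the two members are about the same in the C7-C1 distance, the O4-C2 distance, the share of its change in bond order that C7-C1 has made and the share of its change in bond order that O4-C2 has made, all at the transition state. As for where the saddle point stands on the path, the transition state is early in both members.

Where does each step end? The reaction energy in electronic energy between the separate, relaxed molecules of the two sides at ωB97M-V/def2-TZVP//B3LYP-D3(BJ)/def2-SVP in the gas phase for the 4-methylphenyl member, -57.7 kcal/mol, is higher than that for the isopropyl member, -59.8 kcal/mol. And what do the two barriers look like with the method that made the geometries? The barrier in electronic energy above the separated molecules at B3LYP-D3(BJ)/def2-SVP in the gas phase for the isopropyl member, 9.5 kcal/mol, and that for the 4-methylphenyl member, 8.5 kcal/mol, are about the same.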